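Draw the two partners side by side and read the groups off them: `c1csc(/[CH:1]=[CH:5]/[CH:4]=[CH2:3])c1.N#C[C:8](C#N)=[CH2:6]>>N#C[C:8]1(C#N)[CH2:3][CH:4]=[CH:5][C@H:1](c2cccs2)[CH2:6]1`. A thienyl ring sits on C1, at one end of the four-carbon chain C1, C5, C4, C3, and the other end of that chain, C3, is a bare methylene. In the second partner both cyano groups sit on C8, and C6 is a bare methylene end. As drawn, C3-C8 forms and C1-C6 forms, which closes a six-membered ring. C4-C5 rises to a double bond, while C3-C4, C5-C1 and C8-C6 each drop to a single bond.

The step drawn here, read from left to right, is a Diels-Alder reaction.

How high should the climb be? The forecaster reasoned that the two cyano groups would bring the barrier down from that of a plain diene and alkene. The thienyl ring should give a further push, and folding the chain into the shape it needs would cost a small amount on top. Closing the ring should be strongly downhill, since two pi bonds would turn into two sigma bonds. Lost conjugation around the thienyl ring and the cyano groups would take some of that back, and the quaternary dicyano carbon in the new ring should cost a little as well.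

Now for the numbers. Here the level is ωB97M-V/def2-TZVP//B3LYP-D3(BJ)/def2-SVP in the gas phase, energies are told in electronic energy and a barrier is measured from the separated molecules, save where something else is named. The calculation gives a 14.6 kcal/mol barrier at ωB97M-V/def2-TZVP//B3LYP-D3(BJ)/def2-SVP in the gas phase, in electronic energy, above the separated molecules. The blind forecast of 12.0 kcal/mol for the barrier in electronic energy above the separated molecules at ωB97M-V/def2-TZVP//B3LYP-D3(BJ)/def2-SVP in the gas phase came out 2.6 kcal/mol too low.

That count depends on where it starts. The minimum at the reactant end of the path is a second starting point, and from there the saddle point stands at a 17.5 kcal/mol barrier at ωB97M-V/def2-TZVP//B3LYP-D3(BJ)/def2-SVP in the gas phase, in electronic energy, above the complex of the two partners. The method that made the geometries has these two zeros as well: counted from the complex of the two partners the barrier in electronic energy at B3LYP-D3(BJ)/def2-SVP in the gas phase is 4.9 kcal/mol higher than counted from the separated molecules. Keep basis-set superposition in mind: with a double-zeta basis, partners that sit close use each other's basis functions, so the complex and the saddle point both come out a few kcal/mol too low relative to the separated molecules.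

Now hold the structures still and change the method alone. Level after level on the same structures (the saddle point and the minima on both sides, from B3LYP-D3(BJ)/def2-SVP), the barrier in electronic energy above the separated molecules in the gas phase reads 10.0 kcal/mol at B3LYP-D3(BJ)/def2-SVP, 9.2 kcal/mol at B3LYP-D3(BJ)/6-31G(d), 13.0 kcal/mol at B3LYP-D3(BJ)/def2-TZVP, 12.1 kcal/mol at M06-2X/6-311+G(d,p) and 14.6 kcal/mol at ωB97M-V/def2-TZVP. Each entry can also be set against the geometry's own method. Going from B3LYP-D3(BJ)/def2-SVP to B3LYP-D3(BJ)/6-31G(d)//B3LYP-D3(BJ)/def2-SVP, in electronic energy in the gas phase, moves the barrier, counted from the separated molecules, by 0.8 kcal/mol: the two values count as about the same. Next along the row, going from B3LYP-D3(BJ)/def2-SVP to B3LYP-D3(BJ)/def2-TZVP//B3LYP-D3(BJ)/def2-SVP, in electronic energy in the gas phase, raises the barrier, counted from the separated molecules, by 3.0 kcal/mol. The last comparison of this kind is a change of functional and basis at once: going from B3LYP-D3(BJ)/def2-SVP to M06-2X/6-311+G(d,p)//B3LYP-D3(BJ)/def2-SVP, in electronic energy in the gas phase, raises the barrier, counted from the separated molecules, by 2.1 kcal/mol.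

The solvent goes in last, with two continuum models for each of two solvents. Going from the gas phase to a conductor-like polarizable continuum model of acetonitrile at B3LYP-D3(BJ)/def2-SVP, in electronic energy, moves the barrier, counted from the separated molecules, by 0.7 kcal/mol: the two values count as about the same, and going from the gas phase to the SMD (solvation model based on density) continuum model of acetonitrile at B3LYP-D3(BJ)/def2-SVP, in electronic energy, moves the barrier, counted from the separated molecules, by 0.7 kcal/mol: the two values count as about the same. The second solvent comes next. Going from the gas phase to a conductor-like polarizable continuum model of toluene at B3LYP-D3(BJ)/def2-SVP, in electronic energy, moves the barrier, counted from the separated molecules, by 0.4 kcal/mol: the two values count as about the same, and going from the gas phase to the SMD (solvation model based on density) continuum model of toluene at B3LYP-D3(BJ)/def2-SVP, in electronic energy, moves the barrier, counted from the separated molecules, by 0.1 kcal/mol: the two values count as about the same.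

Where does the step lead? The ring closure lands at a reaction energy of -43.2 kcal/mol at ωB97M-V/def2-TZVP//B3LYP-D3(BJ)/def2-SVP in the gas phase, in electronic energy, between the separate, relaxed molecules of the two sides. As for that end of the count, the blind forecast of -38.0 kcal/mol for the reaction energy in electronic energy between the separate, relaxed molecules of the two sides at ωB97M-V/def2-TZVP//B3LYP-D3(BJ)/def2-SVP in the gas phase came out 5.2 kcal/mol too high. The path itself ends with a reaction energy of -34.2 kcal/mol at ωB97M-V/def2-TZVP//B3LYP-D3(BJ)/def2-SVP in the gas phase, in electronic energy, between the minima at the two ends of the path. The geometry's own method gives a reaction energy of -26.0 kcal/mol at B3LYP-D3(BJ)/def2-SVP in the gas phase, in electronic energy, between the minima at the two ends of the path.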